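`C/[N+:1]([CH2-:8])=[CH:4]/c1ccccc1.[CH:6]#[CH:2]`

Student: What does putting an acetyl group on C4 in place of the phenyl group do to this cycloaddition with acetylene?

Tutor: Let us begin with the drawing. The phenyl member reacts as `C/[N+:1]([CH2-:8])=[CH:4]/c1ccccc1.[CH:6]#[CH:2]>>C[N:1]1[CH2:8][CH:2]=[CH:6][C@H:4]1c1ccccc1`. The phenyl group sits on C4, and C4 is one of the atoms that takes on a new bond, C4-C6. At the other end of the ylide stands C8, a methylene end with nothing on it, and it forms C8-C2. N1 lies between them and carries a methyl group. C6 and C2 are the two carbons of acetylene. The product is a ring of five atoms. The acetyl member starts from `[CH2-:8]/[N+:1](C)=[CH:4]\[C:7](C)=O`, the same skeleton with an acetyl group on C4. The change therefore sits directly on a reacting atom.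

The forecaster pictured the high-lying filled orbital of the ylide as what would drive the reaction with plain acetylene. It reasoned that a group on C4 pulling electron density into itself would stabilise the starting ylide. The forecaster argued that this stabilisation would appear directly as a higher barrier. The acetyl group was expected to do this powerfully, sharing the negative character on C4 with its oxygen. That conjugation was expected to be largely given up at the transition state. A benzene ring should accept far less charge. The forecaster concluded that the phenyl member would have the lower barrier, and it guessed a size for the gap.

Unless the sentence names something else, read every energy as electronic energy at ωB97M-V/def2-TZVP on geometries from B3LYP-D3(BJ)/def2-SVP in the gas phase and every barrier as measured from the separated molecules. As for the order of the two members, the blind forecast that the phenyl member would have the lower barrier holds: the barrier in electronic energy above the separated molecules at ωB97M-V/def2-TZVP//B3LYP-D3(BJ)/def2-SVP in the gas phase for the acetyl member, 5.9 kcal/mol, is higher than that for the phenyl member, 1.4 kcal/mol. The blind forecast of 2.0 kcal/mol for the gap by which the phenyl member would lie below the other, both barriers taken in electronic energy above the separated molecules at ωB97M-V/def2-TZVP//B3LYP-D3(BJ)/def2-SVP in the gas phase, came out 2.5 kcal/mol too small. The swap at C4 shows up at the barrier in this way: the barrier in electronic energy above the separated molecules at ωB97M-V/def2-TZVP//B3LYP-D3(BJ)/def2-SVP in the gas phase of the phenyl member lies 4.5 kcal/mol below that of the acetyl member.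

Now look inside each transition state. The bond orders are of Wiberg's kind, in the IAO basis, at B3LYP-D3(BJ)/def2-SVP. Begin with C4-C6, the bond on the changed atom. The share of its change in bond order that C4-C6 has made at the transition state of the acetyl member, 19%, and that at the transition state of the phenyl member, 19%, are about the same. The optimised structures show C4-C6 at 2.52 Å at the transition state of the acetyl member and C4-C6 at 2.49 Å at the transition state of the phenyl member.

Then comes C8-C2, at the other end of the ylide. C8-C2 at the transition state of the acetyl member, 2.29 Å, is shorter than that bond at the transition state of the phenyl member, 2.41 Å. In bond order, C8-C2 stands at 27% of its change in bond order at the transition state of the acetyl member, and C8-C2 stands at 22% of its change in bond order at the transition state of the phenyl member.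

Now each member by itself. C4-C6 at the transition state of the acetyl member, 2.52 Å, is longer than C8-C2, 2.29 Å. C8-C2 at the transition state of the phenyl member, 2.41 Å, is shorter than C4-C6, 2.49 Å, and at the transition state of the phenyl member, C8-C2 and C4-C6 are about equally far along. On the position along the path, the transition state is early in both members.

Where the step ends, the reaction energy in electronic energy between the separate, relaxed molecules of the two sides at ωB97M-V/def2-TZVP//B3LYP-D3(BJ)/def2-SVP in the gas phase for the phenyl member, -86.2 kcal/mol, is lower than that for the acetyl member, -72.0 kcal/mol. One further pair of barriers completes the energies: the barrier in electronic energy above the separated molecules at B3LYP-D3(BJ)/def2-SVP in the gas phase for the phenyl member, -0.2 kcal/mol, is lower than that for the acetyl member, 2.9 kcal/mol.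

And the C8-C2 distance at the transition state: does it go along with the barrier here?

In this pair the lower barrier in electronic energy above the separated molecules at ωB97M-V/def2-TZVP//B3LYP-D3(BJ)/def2-SVP in the gas phase goes with the longer C8-C2 distance at the transition state.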